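In `C[C@@H]1O[C@H](C)[O:3][CH2:7]1>>C[C@@H]1O[C@H](C)[O+:3]=[C-:7]1.[H][H]`, H7a-H7b forms. C7-H7a breaks and C7-H7b breaks. The steps classed with this one are steps that start from one molecule, taken from two public data sets and computed anew; they share one pattern of bonds with it: a hydrogen-hydrogen bond forms, two carbon-hydrogen bonds break and a carbon-oxygen single bond becomes a double bond. Membership goes by the changing bonds and by which of them share an atom, not by what else the molecule bears; the largest member has 8 non-hydrogen atoms. The reactant is a dioxolane: a five-membered ring of three carbons and two oxygens, with a methyl group on each of two of the ring carbons. One methyl-bearing carbon is the acetal carbon, held between the two ring oxygens, and it also bears one hydrogen. The other methyl-bearing carbon bears one hydrogen as well and is joined to one ring oxygen and to the methylene carbon C7. C7 bears H7a and H7b, and its two remaining bonds go to that neighbouring ring carbon and to O3. O3 is the ring oxygen joined to C7 and to the acetal carbon. Every atom of the reactant is neutral as drawn. At the saddle point C7, H7a and H7b form a ring of three atoms, with O3 outside it. One product is molecular hydrogen. In the other product C7 bears no hydrogen, C7-O3 is a double bond, O3 carries a formal positive charge and C7 a formal negative charge. Measured from the minimum at the reactant end of the path, the two barriers share one level, B3LYP-D3(BJ)/def2-SVP in the gas phase, which also gave geometries and harmonic frequencies; in this class one molecule passes through the saddle point. Zero-point energy is what a molecule's vibrations keep at absolute zero; a barrier takes in its change from starting point to saddle point. This step's barrier is 83.8 kcal/mol in electronic energy and 77.4 kcal/mol with zero-point energy: a correction of -6.4 kcal/mol. Over 64 counted steps of the class: a median correction of -6.6 kcal/mol, -7.0 kcal/mol to -6.3 kcal/mol for four in five; this step's correction lies inside that range. To estimate a further step of this class, take 6.6 kcal/mol off its electronic barrier and expect to be within 0.4 kcal/mol, as for at least four in five counted steps. Here: 77.2 kcal/mol with the median correction, 77.4 kcal/mol by the calculation: 0.2 kcal/mol apart, inside the margin.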